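Both paths start from the same two molecules: diazomethane `[CH2:2]=[N+:4]=[N-:1]` and the alkene `COB(OC)/[CH:5]=[CH:6]/C`. In diazomethane, C2 carries two hydrogens and is bound to N4, and N4 is bound to the terminal N1. In the alkene, C5 carries the boron with its two methoxy groups, and C6 carries the methyl group. Both paths join the outer atoms of the diazomethane chain, C2 and N1, to the two alkene carbons. In each, two new bonds form, C2-N4 drops to a single bond and C5-C6 drops to a single bond. In each, the reacting atoms form a ring of five atoms at the transition state.

What separates the paths is which end goes to which carbon. On the methyl-bearing carbon at carbon path, C2-C6 forms and N1-C5 forms, giving `COB(OC)[C@H:5]1[N:1]=[N:4][CH2:2][C@@H:6]1C`. There the methyl-bearing C6 is bound to C2, and the boron-bearing C5 is bound to N1. On the methyl-bearing carbon at nitrogen path, C2-C5 forms and N1-C6 forms, giving `COB(OC)[C@@H]1CN=N[C@H]1C`. There the bonding partners are swapped. Both rings hold a nitrogen-nitrogen double bond as drawn, so the drawings alone leave the matter open.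

What has to be known, then? How far apart do the reacting atoms stand at each transition state? How far has each new bond come? How high is each barrier? Does the energy of the products tell the paths apart?

Progress needs a definition before it can be quoted: bond orders are Wiberg bond orders in the IAO basis, at B3LYP-D3(BJ)/def2-SVP.

Take the ring in which C6 meets C2. The optimised structure has lengths of 2.15 Å for C2-C6 and 2.45 Å for N1-C5 at the transition state of the methyl-bearing carbon at carbon path. As for progress, C2-C6 has covered 40% of the way to its product bond order, and N1-C5 has covered 24% of the way to its product bond order.

Now the ring in which C5 meets C2. Here the optimised structure has lengths of 2.29 Å for C2-C5 and 2.17 Å for N1-C6 at the transition state of the methyl-bearing carbon at nitrogen path. As for progress, C2-C5 has covered 33% of the way to its product bond order, and N1-C6 has covered 36% of the way to its product bond order.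

Distances and progress give no height, and the height is what the question of the fork turns on. The convention has to be plain beforehand: barriers are counted from the separated molecules; unless something else is named they are given in electronic energy, in the gas phase, at ωB97M-V/def2-TZVP//B3LYP-D3(BJ)/def2-SVP.

One comparison carries both barriers: going from the methyl-bearing carbon at nitrogen path to the methyl-bearing carbon at carbon path lowers the barrier in electronic energy above the separated molecules at ωB97M-V/def2-TZVP//B3LYP-D3(BJ)/def2-SVP in the gas phase by 1.8 kcal/mol, from 14.5 kcal/mol to 12.7 kcal/mol.

Where does that leave the fork? The methyl-bearing carbon at carbon path is favoured over the methyl-bearing carbon at nitrogen path, of the paths computed.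

A sceptic still has questions at this point. Do the two ring products differ in energy? The reaction energy in electronic energy between the separate, relaxed molecules of the two sides at ωB97M-V/def2-TZVP//B3LYP-D3(BJ)/def2-SVP in the gas phase on the methyl-bearing carbon at nitrogen path, -37.9 kcal/mol, and that on the methyl-bearing carbon at carbon path, -37.0 kcal/mol, are about the same.

Where do the saddle points stand on the way from the separate molecules to the rings? The transition state is early in both paths.

The last question is how far the gap hangs on the method that supplied the geometries: the barrier in electronic energy above the separated molecules at B3LYP-D3(BJ)/def2-SVP in the gas phase on the methyl-bearing carbon at nitrogen path, 11.2 kcal/mol, is higher than that on the methyl-bearing carbon at carbon path, 9.1 kcal/mol.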